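Which groups sit on the reacting atoms in `CS(=O)(=O)/[CH:2]=[CH:9]/COC/[CH:5]=[CH:7]/[CH:4]=[CH2:1]>>CS(=O)(=O)[C@@H:2]1[CH2:1][CH:4]=[CH:7][C@@H:5]2COC[C@H:9]21`? C2 carries the methylsulfonyl group and is doubly bonded to C9. C9 carries a methylene group, which leads through an ether oxygen to a second methylene group on C5. C5 is doubly bonded to C7, C7 is singly bonded to C4, and C4 is doubly bonded to C1, a terminal methylene carbon.

What does that chain hold? It holds a diene of four carbons, C1, C4, C7 and C5, and an alkene, C2 and C9, tied to each other through three atoms. Both units belong to one molecule, so the step joins two ends of the same chain.

Which bonds change on the way to `CS(=O)(=O)[C@@H:2]1[CH2:1][CH:4]=[CH:7][C@@H:5]2COC[C@H:9]21`? C1-C2 forms, and C5-C9 forms. C1-C4 drops to a single bond, as do C7-C5 and C2-C9, and C4-C7 rises to a double bond. No atom leaves the molecule.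

What rings does the product contain? C1, C2, C9, C5, C7 and C4 make a ring of six carbons, whose one double bond is C4-C7. C5, C9, the two methylene carbons and the oxygen make a ring of five atoms, and the two rings share C5-C9. The methylsulfonyl group stays on C2, and C2, C5 and C9 are the three stereocentres as drawn. The transition state between the two structures has the trans shape.

How high is this step?

Energies are electronic, at B3LYP-D3(BJ)/def2-SVP; the barrier is counted from the minimum at the reactant end of the path; each number in a solvent rests on single points at the gas-phase geometries and is set against the gas phase; 0.5 kcal/mol or less counts as about the same. The calculation gives this step a barrier of 13.7 kcal/mol in the gas phase. For acetonitrile, the conductor-like model raises the barrier by 0.7 kcal/mol; SMD raises it by 0.6 kcal/mol. For toluene, the conductor-like model raises the barrier by 0.3 kcal/mol; SMD raises it by 0.2 kcal/mol: both count as about the same as in the gas phase. Acetonitrile and toluene leave the barrier about where the other does, 0.4 kcal/mol apart, both in the conductor-like model.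

What happens at the reacting carbons?

By charge is meant the IAO charge. The labelled atoms are the six carbons C1, C2, C4, C5, C7 and C9 as drawn, at which C1-C2 forms, C5-C9 forms, C1-C4 drops to a single bond, C7-C5 drops to a single bond, C2-C9 drops to a single bond, and C4-C7 rises to a double bond. At the transition state the labelled atoms bear about as much charge, signs aside, as at the reactant end of the path. In every 100 steps computed alike whose labelled atoms bear about as much charge, signs aside, at the transition state, acetonitrile in the conductor-like model lowers the barrier in 48, raises it in 17 and leaves it about the same in 35: this step belongs to the 17 with the higher barrier; in SMD acetonitrile raises this step's barrier.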